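The azomethine ylide `C/[N+:7]([CH2-:2])=[CH:8]/[C:1](C)=[O:4]` has N7 in the middle, with a methyl group on it. On one side of N7 sits C2, a bare methylene end with no substituent. On the other sits C8, which carries one hydrogen and the acetyl group, C1 being the carbonyl carbon and O4 its oxygen. The alkyne `FC(F)(F)OC[C:6]#[CH:9]` is unsymmetrical too: C9 is the terminal carbon with its hydrogen, and C6 carries the trifluoromethoxymethyl group, a methylene tether leading to the oxygen. Neither partner has two alike ends, so there are two ways to join them.

Both ways make two new carbon-carbon bonds and close a five-membered ring holding one nitrogen. Worth keeping straight: the path names read ylide carbon first, alkyne carbon second, and the substituted ylide end is C8. The substituted carbon at unsubstituted carbon path, `C/[N+:7]([CH2-:2])=[CH:8]/[C:1](C)=[O:4].FC(F)(F)OC[C:6]#[CH:9]>>C[N:7]1[CH2:2][C:6](COC(F)(F)F)=[CH:9][C@@H:8]1[C:1](C)=[O:4]`, forms C8-C9 and C2-C6 and ends in `C[C:1](=[O:4])[C@H:8]1[CH:9]=[C:6](COC(F)(F)F)[CH2:2][N:7]1C`. In that ring C9 stands between C8 and C6, and C6 is bonded to C2. The substituted carbon at substituted carbon path, `C/[N+:7]([CH2-:2])=[CH:8]/[C:1](C)=[O:4].FC(F)(F)OC[C:6]#[CH:9]>>C[N:7]1[CH2:2][CH:9]=[C:6](COC(F)(F)F)[C@H:8]1[C:1](C)=[O:4]`, forms C8-C6 and C2-C9 and ends in `C[C:1](=[O:4])[C@@H:8]1[C:6](COC(F)(F)F)=[CH:9][CH2:2][N:7]1C`. Here C6 is bonded directly to C8, and the acetyl group and the side chain stand on neighbouring ring atoms.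

From the structures one would expect the acetyl group to pull electron density out of C8 and into O4. The forecaster took that to leave the ylide's filled frontier orbital concentrated on C2, which would then be the more nucleophilic end, but this is probably mistaken: in an acyl-stabilized ylide that end is usually the enolate-like carbon, here C8. The forecaster reasoned that the oxygen-bearing side chain would polarize the triple bond and make C9 the better acceptor site. C9 should also be the carbon reached with least hindrance. On the forecaster's premises, the matched pairing would be C2 with C9, and that would force C8 onto C6. The other path would set C2 on C6, and the forecaster judged that a mismatch. The forecaster expected that the substituted carbon at substituted carbon path would have the lower barrier.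

Here the level is ωB97M-V/def2-TZVP//B3LYP-D3(BJ)/def2-SVP in the gas phase, energies are told in electronic energy and a barrier is measured from the separated molecules, save where something else is named. The blind forecast that the substituted carbon at substituted carbon path would have the lower barrier does not hold: the barrier in electronic energy above the separated molecules at ωB97M-V/def2-TZVP//B3LYP-D3(BJ)/def2-SVP in the gas phase on the substituted carbon at unsubstituted carbon path, 2.6 kcal/mol, and that on the substituted carbon at substituted carbon path, 3.2 kcal/mol, are about the same. The barrier in electronic energy above the separated molecules at ωB97M-V/def2-TZVP//B3LYP-D3(BJ)/def2-SVP in the gas phase of the substituted carbon at substituted carbon path and that of the substituted carbon at unsubstituted carbon path lie 0.6 kcal/mol apart, which counts as about the same. The substituted carbon at unsubstituted carbon path and the substituted carbon at substituted carbon path lie too close to name a winner.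

Now the saddle points themselves. At both, the acetyl group is s-cis: O4 stands on the same side of its bond to C8 as the double bond C8-N7. The bond orders are of Wiberg's kind, in the IAO basis and the charges are IAO charges, at B3LYP-D3(BJ)/def2-SVP. The transition state is early in both paths.

What about the two ring-forming bonds on each path? For the pairing of C8 with C9, C8-C9 stands at 22% of its change in bond order at the transition state of the substituted carbon at unsubstituted carbon path, and C2-C6 stands at 25% of its change in bond order. C2-C6 and C8-C9 are about equally far along at the transition state of the substituted carbon at unsubstituted carbon path. For the pairing of C8 with C6, C8-C6 stands at 17% of its change in bond order at the transition state of the substituted carbon at substituted carbon path, and C2-C9 stands at 29% of its change in bond order.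

The charges on the alkyne carbons can be set side by side. The pairing of C8 with C9 has C9 with a charge of -0.22 e at the transition state of the substituted carbon at unsubstituted carbon path and C6 with a charge of -0.10 e. The pairing of C8 with C6 has C9 with a charge of -0.22 e at the transition state of the substituted carbon at substituted carbon path and C6 with a charge of -0.07 e. For the ylide ends, the two paths are about the same in the charge on C8 and the charge on C2, all at the transition state.

Looking past the saddle points to the two rings, the reaction energy in electronic energy between the separate, relaxed molecules of the two sides at ωB97M-V/def2-TZVP//B3LYP-D3(BJ)/def2-SVP in the gas phase on the substituted carbon at unsubstituted carbon path, -74.7 kcal/mol, and that on the substituted carbon at substituted carbon path, -75.2 kcal/mol, are about the same. Finally, for the two paths, the barrier in electronic energy above the separated molecules at B3LYP-D3(BJ)/def2-SVP in the gas phase on the substituted carbon at unsubstituted carbon path, -1.4 kcal/mol, and that on the substituted carbon at substituted carbon path, -0.4 kcal/mol, are about the same.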